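As drawn, the reaction reads `c1ccc(-c2nn3c[c:7]([O-:9])cnc3c2-c2ccccc2)cc1.[CH3:4][Cl:1]>>c1ccc(-c2nn3c[c:7]([O:9][CH3:4])cnc3c2-c2ccccc2)cc1.[Cl-:1]`. C4 is a methyl carbon: it bears three hydrogens and Cl1. O9 bears the formal negative charge and sits on C7, a carbon of the six-membered ring in a fused bicyclic system. That system also bears two phenyl groups on its five-membered ring. The reaction is a displacement of halide from an alkyl halide by an aryloxide. What has to change? O9-C4 forms and C4-Cl1 breaks, and in the product O9 is bonded to the methyl group while chloride stands alone.

What can be expected from the structures alone? The forecaster reasoned that only hydrogens on C4 would leave the barrier to the nucleophile and the leaving group. It reasoned that the fused ring system would spread the charge of O9 and make a weak nucleophile. It argued that the anion would give up its charge reluctantly, and that this should raise the barrier. The forecaster reasoned that a weak nucleophile would ask much of the leaving group. It expected a stretched C4-Cl1 bond and a long O9-C4 bond at the transition state.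

These claims need measuring, and lengths need a reference. The calculation has C4-Cl1 at 1.81 Å at the reactant end of the path and O9-C4 at 1.43 Å at the product end of the path. And at the saddle point? The optimised structure has O9-C4 at 1.99 Å and C4-Cl1 at 2.23 Å at the transition state. The forecast of 1.93 Å for O9-C4 turned out 0.06 Å too short. On the breaking bond, the forecast of 2.19 Å for C4-Cl1 turned out 0.04 Å too short.

The next thing to know is how much bonding each of these contacts carries. GFN2-xTB supplied the Wiberg bond orders and the charges. The saddle point shows an O9-C4 bond order of 0.37 at the transition state and a C4-Cl1 bond order of 0.52. Which partner gives electrons? The substrate has given up charge at the transition state, and the chloromethane has taken up charge at the transition state.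

One question remains: how high is the step? Read electronic energy, gas phase, counted from the complex of the two partners, save where noted. Geometries and energies come from OrbMol v2, a neural network potential. The climb comes out as a barrier of 15.9 kcal/mol. The blind forecast of 21.0 kcal/mol for the barrier turned out 5.1 kcal/mol too high. Only one starting conformer was followed. The potential was trained to reproduce ωB97M-V/def2-TZVPD.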